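Start with the groups on and next to the reacting atoms, and read them from this reaction: `CO[C:5]1=[C:8](C(C)(C)C)[CH2:4][S:6](=O)(=O)[CH2:3]1>>CO[C:5]([C:8](C(C)(C)C)=[CH2:4])=[CH2:3].O=[S:6]=O`. The step drawn here, read from left to right, is a cheletropic loss of sulfur dioxide from a 3-sulfolene to a diene.

What does the reactant hold? You see one ring of five atoms, running C3, C5, C8, C4, S6 and back to C3. S6 carries two oxygens, each by a double bond, and its two ring neighbours are C3 and C4. Both of these are methylene carbons with two hydrogens each. The remaining two ring atoms, C5 and C8, share the ring's double bond. C5 carries a methoxy group and C8 a tert-butyl group, and neither of these carbons bears a hydrogen.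

Which carbon sits next to which? C3 is bonded to C5, and C4 is bonded to C8. So the methoxy group stands on the neighbour of C3, and the tert-butyl group on the neighbour of C4. The two substituents are different, so C3 and C4 are two different methylene carbons.

What has to change? Two bonds break, C3-S6 and C4-S6, and S6 is set free with both its oxygens as sulfur dioxide. C8-C5 drops to a single bond. C5-C3 rises to a double bond, and so does C4-C8.

And what is new in the organic product? The ring is gone, and you have a diene: an open chain of four carbons with C3 and C4 as its methylene ends. C5 still bears the methoxy group and C8 the tert-butyl group.

B3LYP-D3(BJ)/def2-SVP, gas phase, for energies, geometries and harmonic frequencies alike; in this class one molecule passes through the saddle point, and both barriers count from the reactant at its lowest located minimum. Zero-point energy is what a molecule's vibrations keep at absolute zero; a barrier takes in its change from starting point to saddle point. 17.6 kcal/mol in electronic energy, 16.0 kcal/mol with zero-point energy: a correction of -1.6 kcal/mol. In the 488 reactions counted for this class the median correction is -2.0 kcal/mol, four in five from -2.2 kcal/mol to -1.7 kcal/mol. What to try on a further reaction of the class: take off 2.0 kcal/mol, allow a margin of 0.3 kcal/mol; at least four cases in five stayed inside that. 17.6 kcal/mol less 2.0 kcal/mol leaves 15.6 kcal/mol; computed: 16.0 kcal/mol; the gap, 0.4 kcal/mol, lies outside the margin.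

How often such an estimate holds was counted on some computed cases of the class; for further cases it may hold less often.

On the same geometries the more reliable ωB97M-V/def2-TZVP gives this step an electronic barrier of 31.8 kcal/mol.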